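Look at this step with me: `O=C(NNC(=O)[c:12]1[c:7]([O:11][CH2:4][CH:1]=[CH2:3])[cH:2][cH:8][cH:5][n:9]1)c1ccc(C(F)(F)F)cc1>>O=C(NNC(=O)[C:12]1=[N:9][CH:5]=[CH:8][C@@H:2]([CH2:3][CH:1]=[CH2:4])[C:7]1=[O:11])c1ccc(C(F)(F)F)cc1`. The forecaster thought of a single concerted shift of the allyl group from O11 to C2. The step is a Claisen rearrangement of an allyl aryl ether.

What can you read off the drawing? In the reactant a six-membered pyridine ring carries the allyl ether oxygen O11 on C7. One neighbour of C7 is C2, which bears a hydrogen. The other neighbour is C12, which carries the carbonyl group of the hydrazide chain, and at the far end of that chain stands an aryl ring with a trifluoromethyl group. In the product C7 carries a carbonyl oxygen, C2 bears a hydrogen and the allyl group, and N9 is double-bonded to C12. The allyl group is bonded through C4 in the reactant and through C3 in the product. So C4-O11 breaks and C3-C2 forms, while O11-C7 turns into a double bond and the allyl double bond shifts from C3-C1 to C1-C4.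

How high should the barrier be? The forecaster reasoned that the barrier had to pay for partial loss of the ring's aromatic character. It reasoned that disturbing a pyridine should cost about as much as disturbing a benzene. The forecaster assumed that the ring nitrogen and the carboxamide at C12 should change that cost by only a small amount. The forecaster judged that the distant aryl hydrazide should have a small effect too.

And the transition state? The forecaster reasoned that the ring should be reluctant to accept the new bond. It expected the carbon-oxygen bond C4-O11 to be strongly stretched at the saddle point. The forecaster reasoned that C3-C2 should be long there, since the carbon-carbon bond should develop only after substantial ether cleavage.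

Now the height of the step. Numbers mean gas-phase electronic energy, measured from the reactant-side minimum, except where stated. Behind both energies and geometries stands the neural network potential OrbMol v2. The two sides of the step differ by a reaction energy that comes to 15.5 kcal/mol between the two end minima. The computation shows a barrier of 39.4 kcal/mol. The blind forecast of 37.5 kcal/mol for the barrier lay 1.9 kcal/mol too low. The path was followed from one initial conformer.

Next, the bonds. The bond orders are Wiberg's, by GFN2-xTB. What do the ring bonds look like at the transition state? You find C7-C2 with a bond order of 1.19 at the transition state, C2-C8 with a bond order of 1.25 and C7-C12 with a bond order of 1.12. Beside them stand C8-C5 with a bond order of 1.59, C5-N9 with a bond order of 1.27 and N9-C12 with a bond order of 1.57. The allyl fragment shows C1-C4 with a bond order of 1.51 and C3-C1 with a bond order of 1.43, and the oxygen on the ring shows O11-C7 with a bond order of 1.49.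

What about the new bond? The computed saddle point has C3-C2 with a bond order of 0.37. The product has C3-C2 at 1.56 Å at the path's product end, and the saddle point has C3-C2 of length 2.12 Å at the transition state. The guess of 2.30 Å for C3-C2 was 0.18 Å too long.

And the bond that breaks? Its strength at the saddle point appears as C4-O11 with a bond order of 0.28. The reactant has C4-O11 measuring 1.44 Å at the reactant end, and the computed saddle point shows a C4-O11 separation of 2.12 Å at the transition state. The guess of 2.13 Å for C4-O11 ended up 0.01 Å too long. The potential mimics ωB97M-V with def2-TZVPD. The energy of the saddle point was lowered by three tenths of a kcal/mol, to agree with DFT on steps of this kind.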